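Which bonds change in the reaction `CS(=O)(=O)[N:6]=[N+:4]=[N-:3].COC[C:8](C(=O)OC)=[CH2:2]>>COC[C@:8]1(C(=O)OC)[N:3]=[N:4][N:6](S(C)(=O)=O)[CH2:2]1`, and how high is its barrier?

The azide `CS(=O)(=O)[N:6]=[N+:4]=[N-:3]` is a chain of three nitrogen atoms, N6, N4 and N3. N6, at the end of the chain, carries a methanesulfonyl group, whose sulfur bears two oxygen atoms and a methyl group. N4, in the middle, carries the formal plus charge. N3, at the other end, has no substituent and carries the formal minus charge. The alkene `[CH2:2]=[C:8](COC)C(=O)OC` has two different ends. C2 is a methylene end, with two hydrogens and no other group. C8 has no hydrogen: it bears a methoxymethyl group and a methyl ester group, whose carbonyl carbon is bonded directly to C8.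

As drawn, from left to right, this step is a 1,3-dipolar cycloaddition of an azide to an alkene.

The labels say which way round the two molecules join. N6, the nitrogen with the sulfonyl group, bonds to the methylene end C2, and N3, the nitrogen without a substituent, bonds to the substituted carbon C8. Two bonds form: N6-C2 and N3-C8. C2-C8 drops to a single bond, and N6-N4 drops to a single bond. N4-N3 is drawn as a double bond in both the azide and the product. No bond breaks as drawn, no hydrogen moves and no atom leaves. What is new in the product `COC[C@@:8]1(C(=O)OC)[CH2:2][N:6](S(C)(=O)=O)[N:4]=[N:3]1` is a five-membered ring of C8, N3, N4, N6 and C2, with the formal charges of N4 and N3 gone. C8 now bears four different groups and is drawn with a defined configuration.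

Both barriers count from the separated molecules, at B3LYP-D3(BJ)/def2-SVP, with geometries and harmonic frequencies of that level, as ideal gases at 298.15 K and 1 atm each; in this class two molecules meet at the saddle point. Added here are the changes in zero-point energy and thermal enthalpy and the entropy term, which is minus the temperature times the change in entropy. The barrier goes from 9.6 kcal/mol in electronic energy to 25.3 kcal/mol in free energy: by +15.7 kcal/mol. Two molecules become one unit at the saddle point, so free motion turns into vibration: the entropy term alone comes to +14.9 kcal/mol. In the 470 reactions counted for this class the median correction is +13.9 kcal/mol, four in five from +12.9 kcal/mol to +15.1 kcal/mol; here it lies over that range. Among these reactions a correction of +13.9 kcal/mol brought the electronic barrier to the one in free energy, within a margin of 1.2 kcal/mol, in at least four cases in five. Here: 9.6 kcal/mol plus 13.9 kcal/mol makes 23.5 kcal/mol, against 25.3 kcal/mol computed: 1.8 kcal/mol apart, outside the margin. This step's electronic barrier is better taken from ωB97M-V/def2-TZVP, which on the same geometries gives 17.1 kcal/mol.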